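Student: What changes in this molecule when its hydrogen shifts, and what is the step worth in numbers?

Tutor: Read the groups at the reacting atoms off the drawing, `C[C:2]#[N+:10][C-:6](c1ccc(Cl)cc1)[CH:9]=[C:5](C)[CH3:4]>>C/[CH:2]=[N:10]/[C:6](c1ccc(Cl)cc1)=[CH:9]\[C:5](C)=[CH2:4]`: C2 carries a methyl group, and H4 sits on C4, which is one of two methyl groups on C5. As drawn, from left to right, this step is a [1,6] shift of hydrogen from a methyl group, cis to the dipole on the far carbon of the vinyl group, to the nitrile carbon of a C-vinyl nitrile ylide, giving a 2-azatriene.

The reactant is an open chain with two formal charges, a plus on N10 and a minus on C6, and C6 also carries a para-chlorophenyl group. A triple bond joins C2 to N10, and a double bond joins C5 to C9. The chain between the two carbons that exchange the hydrogen runs through C5, C9, C6 and N10, four atoms, with C4 and C2 at its ends.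

The product, `[CH2:4]=[C:5](C)/[CH:9]=[C:6](\[N:10]=[CH:2]\C)c1ccc(Cl)cc1`, is a neutral open chain. The new bond on the product side is H4-C2, which gives C2 a hydrogen beside its methyl group. The bond that is gone is H4-C4, which leaves C4 as a methylene end. C4-C5 rises to a double bond. C9-C6 rises to a double bond. C5-C9 drops to a single bond. The triple bond at C2 becomes a double bond to N10, and the formal charges on N10 and C6 are gone from the drawing.

In this class one molecule becomes another; a single level serves throughout, B3LYP-D3(BJ)/def2-SVP in the gas phase, for geometries and harmonic frequencies too; a reaction energy here is the product side's energy less the reactant side's, taken between the reactant and the product, each at its lowest located minimum; free energies are for ideal gases at 298.15 K, each species at 1 atm; the entropy term of a correction is minus that temperature times the change of entropy, so a loss of entropy gives it a plus sign. A correction of +1.9 kcal/mol leads from this step's reaction energy of -18.6 kcal/mol in electronic energy to -16.7 kcal/mol in free energy. The number of molecules stays the same, so translation and nearly all rotation carry over: the entropy term alone comes to +1.4 kcal/mol; beside the entropy term stands +0.5 kcal/mol of zero-point energy and thermal enthalpy. Over all 17,607 computed steps in which one molecule becomes another, whatever their class, none larger than 26 non-hydrogen atoms, the median of the corrections is +0.1 kcal/mol and four in five fall between -1.6 kcal/mol and +3.1 kcal/mol; so the rule by the count of molecules reads, for a step of no known class: its electronic reaction energy unchanged, with 3.0 kcal/mol as the margin. Within the class, over 166 counted steps, the correction has its median at +2.2 kcal/mol; +1.3 kcal/mol to +3.2 kcal/mol holds four of five; this step lies inside that range. On a further step of the class the estimate of the reaction energy in free energy is its electronic reaction energy plus 2.2 kcal/mol, with a margin of 1.0 kcal/mol, that range's farthest reach from its median, which covers at least four in five of the counted steps; the two margins come from how far the corrections scatter; the error of the level itself is in neither. This step by the count of molecules: -18.6 kcal/mol unchanged, against -16.7 kcal/mol from the calculation, a gap of 1.9 kcal/mol, inside the count's margin of 3.0 kcal/mol. By the class's rule the estimate is -18.6 kcal/mol plus 2.2 kcal/mol, or -16.4 kcal/mol: a gap of 0.3 kcal/mol to the computed -16.7 kcal/mol, inside that rule's margin of 1.0 kcal/mol; here the class's rule comes nearer.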